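The forecaster could see the structures and the bonds that change, and it could see no number of the calculation: no energy, no length, no bond order. The reaction as drawn is `COC[N:4]=[N+:3]=[N-:1].FC(F)(F)C[C:7]#[CH:9]>>COC[n:4]1[n:3][n:1][c:7](CC(F)(F)F)[cH:9]1`. The step drawn here, read from left to right, is a 1,3-dipolar cycloaddition of an azide to an alkyne. Partner A is `COC[N:4]=[N+:3]=[N-:1]`, which bears N1, N3 and N4, and partner B is `[CH:9]#[C:7]CC(F)(F)F`, which bears C7 and C9. N1 and N4 are the two ends of the azide chain, with N3 between them. The methoxymethyl group stands on N4 and the trifluoroethyl group on C7, while C9 carries a hydrogen. Two bonds form, N4-C9 and N1-C7. The drawn product is a five-membered ring of three nitrogens and two carbons.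

How high should the barrier be? The forecaster reasoned that the azide would have to bend and the alkyne would have to leave linearity before overlap paid off. The forecaster thought the methoxymethyl group would slightly raise the donor character of the azide, probably mistakenly, since that group withdraws electrons inductively compared with a plain alkyl group. It reasoned that the trifluoroethyl group would lower the acceptor level of the alkyne. On that reasoning the pairing should be moderately matched, and the barrier should lie a little below that of a plain alkyl azide with a plain alkyl alkyne.

What lengths should the two forming bonds have at the transition state? The forecaster expected N1-C7 to be somewhat shorter than N4-C9. The withdrawing group should polarize C7 toward bonding, and the unsubstituted terminal nitrogen should approach more closely.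

What should the transition state look like? The forecaster pictured a ring still unformed there. It concluded that the transition state would be central and not late despite a strongly exothermic reaction, mistakenly taking exothermicity to point to a late transition state when by the Hammond postulate it points to an early one.

Now the calculation. The setting, unless another is named: electronic energy, PBE0-D3(BJ)/def2-TZVP//B3LYP-D3(BJ)/def2-SVP, the gas phase, with a barrier measured from the complex of the two partners.

What does it cost to bring the partners into the shape of the transition state? The electronic distortion energy of partner A at B3LYP-D3(BJ)/def2-SVP in the gas phase, 17.8 kcal/mol, is larger than that of partner B, 7.8 kcal/mol. Against that cost stands an electronic interaction energy of -12.9 kcal/mol between the two distorted partners at the transition state at B3LYP-D3(BJ)/def2-SVP in the gas phase.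

How high is the barrier? With the saddle point and the minima on both sides kept as optimised at B3LYP-D3(BJ)/def2-SVP, the barrier in electronic energy above the complex of the two partners in the gas phase comes to 20.7 kcal/mol at B3LYP-D3(BJ)/def2-SVP, 19.7 kcal/mol at B3LYP-D3(BJ)/6-31G(d), 19.6 kcal/mol at PBE0-D3(BJ)/def2-SVP, 23.3 kcal/mol at ωB97M-V/def2-TZVP and 20.3 kcal/mol at PBE0-D3(BJ)/def2-TZVP. The blind forecast of 24.5 kcal/mol for the barrier in electronic energy above the complex of the two partners at PBE0-D3(BJ)/def2-TZVP//B3LYP-D3(BJ)/def2-SVP in the gas phase lies 4.2 kcal/mol over the calculated value.

How much energy does the whole step release? The step comes to a reaction energy of -72.9 kcal/mol in electronic energy between the minima at the two ends of the path at PBE0-D3(BJ)/def2-TZVP//B3LYP-D3(BJ)/def2-SVP in the gas phase.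

How long are the forming bonds at the saddle point? The optimised saddle point has a single imaginary frequency of 404i cm-1. At the terminal carbon the calculation places N4-C9 at 2.17 Å at the transition state, against N4-C9 at 1.36 Å at the product end of the path. The blind forecast of 2.27 Å for N4-C9 at the transition state is 0.10 Å longer than the calculated value and counts as a hit. At the substituted carbon the geometry shows N1-C7 at 2.21 Å, against N1-C7 at 1.37 Å at the product end of the path. The blind forecast of 2.18 Å for N1-C7 at the transition state is 0.03 Å shorter than the calculated value and counts as a hit.

What remains is the bonding at the saddle point. Charges are IAO charges and bond orders are Wiberg bond orders in the IAO basis, at B3LYP-D3(BJ)/def2-SVP. Along the path the bonds change in one stage. Along the path N4-C9 and N1-C7 change together. The transition state carries an N4-C9 bond order of 0.29 at the transition state and an N1-C7 bond order of 0.28. Within the two partners the calculation shows an N3-N1 bond order of 2.15 and a C9-C7 bond order of 2.54. N4-C9 stands at 23% of its change in bond order, and N1-C7 stands at 21% of its change in bond order. On average the two forming bonds stand at 22% of their change in bond order. The blind forecast that the transition state would be central does not hold: the saddle point is early. With the geometries unchanged, a better level, ωB97M-V/def2-TZVP, gives this step a reaction energy of -69.6 kcal/mol.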